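`O=[C:4]=[CH:7]Br.Fc1ccc([CH:5]=[O:3])cc1>>O=[C:4]1[C@@H:7](Br)[C@@H:5](c2ccc(F)cc2)[O:3]1`

`O=[C:4]=[CH:7]Cl.Fc1ccc([CH:5]=[O:3])cc1>>O=[C:4]1[C@@H:7](Cl)[C@@H:5](c2ccc(F)cc2)[O:3]1`

Read from left to right, both reactions drawn here are of one class: each is a [2+2] cycloaddition of a ketene with a carbonyl compound to a beta-lactone.

One swap separates the two drawings: the halogen on C7 is bromine in the bromo member and chlorine in the chloro member. Each ketene has C4 in the middle, double-bonded to C7 on one side and to an unlabelled oxygen on the other; C7 also carries one hydrogen besides its halogen. The partner in both members is para-fluorobenzaldehyde: C5 is the formyl carbon, attached to the aromatic ring, and O3 is its oxygen. The fluorine stands para to C5 on that ring. Two bonds form in both reactions, C7-C5 and C4-O3. No bond is severed outright. C7-C4 drops to a single bond, and C5-O3 drops to a single bond as well. The changed group therefore sits directly on a reacting atom: C7 gains the new bond to C5 and keeps its halogen. Each product holds a four-membered ring. Going round it, the atoms are C4, C7, C5 and O3, with O3 closing back onto C4. In the product, C4 keeps its unlabelled oxygen as a ring carbonyl, C7 bears the halogen and C5 bears the fluorophenyl group.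

All barriers here are electronic energies from one level, B3LYP-D3(BJ)/def2-SVP; a barrier means, for both members, the height above the separated molecules; one set of geometries, from the gas phase, serves both media; gaps of 1.0 kcal/mol or less are left uncalled.

The bromo member comes to a barrier of 13.9 kcal/mol in the gas phase, the chloro member to one of 12.3 kcal/mol; the chloro member's is the lower by 1.6 kcal/mol.

The bromo member's barrier stands at 13.8 kcal/mol and the chloro member's at 12.2 kcal/mol in a conductor-like polarizable continuum model of toluene: the chloro member has the lower one, by 1.6 kcal/mol.

Going from the gas phase to the conductor-like model of toluene, the barrier of the bromo member moves by -0.1 kcal/mol, that of the chloro member by -0.1 kcal/mol; the gap, the chloro member's barrier less the bromo member's, stays at -1.6 kcal/mol: no move, to the tenth.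

Taking the counted pairs of the class together, 458 pairs of 356 reactions, a barrier's move has a median size of 0.5 kcal/mol, a gap's move one of 0.3 kcal/mol, and eight of ten gaps move by no more than 0.7 kcal/mol; 335 of the pairs have a gap that is called in the gas phase: in the conductor-like model of toluene the order is kept in 318 of these, turned round in none and too close to call in 17; the count holds this pair too.

Where a further pair of the class comes in, carry the gap over from the gas phase to the conductor-like model of toluene unchanged and allow 0.7 kcal/mol, which covers eight cases of ten; a single barrier moves further, though by less than twice as much: 0.5 kcal/mol in the median against 0.3 kcal/mol; these numbers leave aside how near the continuum model comes to the truth.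

This pair's gap moves by 0.0 kcal/mol, within the 0.7 kcal/mol that eight of ten keep; and the order stands: the lower barrier is the chloro member's in the gas phase and in the conductor-like model of toluene.

How often such an estimate holds was counted on some computed cases of the class; for further cases it may hold less often.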